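`CO[C:1](=[CH2:7])[N-:8][N+:3]#[C:6]C1OCCO1`

C1 carries a methoxy group. It is joined by a double bond to C7, a methylene end, and by a single bond to N8. N8 bears the negative formal charge and N3 the positive one. N3 is tied by a triple bond to C6, and C6 carries a five-membered ring with two oxygen atoms in it, both bonded to the ring carbon that is joined to C6. The atoms run C7, C1, N8, N3, C6 in one open chain, so the two outer atoms of that chain are C7 and C6. The whole step as drawn is `CO[C:1](=[CH2:7])[N-:8][N+:3]#[C:6]C1OCCO1>>CO[C:1]1=[N:8][N:3]=[C:6](C2OCCO2)[CH2:7]1`.

The drawing has one new bond: C6-C7 forms. N8-C1 rises to a double bond. C1-C7 drops to a single bond. C6-N3 is drawn triple on the left and double on the right. The product as drawn holds a five-membered ring with two neighbouring nitrogen atoms. As drawn, from left to right, this step is a 1,5-electrocyclisation of an N-vinyl nitrile imine.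

Three things stay open: where the transition state lies, how high the climb to it is, and how far the bond change has come there.

The setting, unless another is named: electronic energy, B3LYP-D3(BJ)/def2-SVP, the gas phase, with a barrier measured from the minimum at the reactant end of the path. Charges are IAO charges and bond orders are Wiberg bond orders in the IAO basis. The atoms to look at are C6 and C7, the pair that the drawing joins. For these two, once 4% of the stretch of the path in which the bonds change lies behind, the electronic energy at B3LYP-D3(BJ)/def2-SVP in the gas phase has come to 10.9 kcal/mol above the minimum at the reactant end of the path; C6-C7 measures 2.74 Å (bond order 0.14).

Where does the transition state lie? 26% of the stretch of the path in which the bonds change lies before the transition state.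

What does C6-C7 look like at the transition state? Once 26% of the stretch of the path in which the bonds change lies behind, the electronic energy at B3LYP-D3(BJ)/def2-SVP in the gas phase has come to 13.3 kcal/mol above the minimum at the reactant end of the path; C6-C7 measures 2.50 Å (bond order 0.29).

How high is the climb? It comes out as a 13.3 kcal/mol barrier above the minimum at the reactant end of the path, in electronic energy at B3LYP-D3(BJ)/def2-SVP in the gas phase. Beside it stands an 11.3 kcal/mol barrier above the minimum at the reactant end of the path, in electronic energy at ωB97M-V/def2-TZVP//B3LYP-D3(BJ)/def2-SVP in the gas phase.

How far has the bond change come there? Judged by how far the bond change has come at the transition state, 23% (under 40% early, over 60% late), the transition state is early; the per cent of the stretch says where it lies on the way, which is another measure. Along the path the bonds change in one stage.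

Where on the stretch does C6-C7 reach the middle of its change? C6-C7 has made half of its change by 48% of the stretch of the path in which the bonds change.

Look again at C6 and C7: once 97% of the stretch of the path in which the bonds change lies behind, the electronic energy at B3LYP-D3(BJ)/def2-SVP in the gas phase has come to 27.6 kcal/mol below the minimum at the reactant end of the path; C6-C7 measures 1.68 Å (bond order 0.95). At 97% of that stretch the path is not yet at its end: the energy there lies 17.9 kcal/mol above the minimum at the product end of the path. The calculation finds a -45.5 kcal/mol reaction energy between the minima at the two ends of the path, in electronic energy at B3LYP-D3(BJ)/def2-SVP in the gas phase. This step's reaction energy is better taken from ωB97M-V/def2-TZVP, which on the same geometries gives -56.7 kcal/mol.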